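How far apart do two kinds of calculation put the barrier of a step like this one, and what do I allow for on the next one?

Begin with the groups on the reacting atoms, as drawn: `CO[C:2](=[CH2:7])[C:6](OC)=[CH2:5].CC[CH:3]=[S:8]>>CC[C@@H:3]1[CH2:7][C:2](OC)=[C:6](OC)[CH2:5][S:8]1`. As drawn, from left to right, this step is a hetero-Diels-Alder reaction of a diene with a thiocarbonyl compound. The diene `[CH2:7]=[C:2](OC)[C:6](=[CH2:5])OC` is a chain of four carbons with methylene ends, C7 and C5, and each inner carbon, C2 and C6, carries a methoxy group. The thiocarbonyl compound `CC[CH:3]=[S:8]` has an ethyl group and one hydrogen on C3, which is doubly bonded to S8, and S8 carries nothing further.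

Two bonds form. C7-C3 forms between one methylene end and the thiocarbonyl carbon, and C5-S8 forms between the other methylene end and the sulfur. C7-C2 drops to a single bond, C6-C5 drops to a single bond, and C3-S8 drops to a single bond, while C2-C6 rises to a double bond. The product `CC[C@@H:3]1[CH2:7][C:2](OC)=[C:6](OC)[CH2:5][S:8]1` is a six-membered ring of five carbons and one sulfur: C3 is now a stereocentre bearing the ethyl group, and C2 and C6 each bear a methoxy group on the ring's double bond.

On geometries from B3LYP-D3(BJ)/def2-SVP throughout: electronic energies in the gas phase, with barriers from the separated molecules. This step's barrier reads 16.8 kcal/mol at B3LYP/def2-SVP and 6.3 kcal/mol at B3LYP-D3(BJ)/def2-SVP, a move by -10.5 kcal/mol. In its class 148 steps are computed alike, median move -12.4 kcal/mol; eight of ten moves range from -14.7 kcal/mol to -9.6 kcal/mol: this step lies inside that span. The class's median added to the barrier at B3LYP/def2-SVP estimates the barrier at B3LYP-D3(BJ)/def2-SVP for a next step computed alike, 2.8 kcal/mol being the allowance: in eight of ten cases or more a counted step stayed within the allowance. With no median added, this step's two barriers, 16.8 kcal/mol and 6.3 kcal/mol, are 10.5 kcal/mol apart; the sum with the median is 4.4 kcal/mol, 1.9 kcal/mol the distance left: within the allowance. This step is itself among the 148 steps counted.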